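`C[C:1](C)=[CH:7]/[N:2]=[C:8](/N)[CH3:5]`

Question: how does the methyl group C5 travel from C8 to C1 in `CC(C)=C/N=C(\C)N`, how high is the barrier, and where on the path does the transition state lie?

Start with the structures as drawn. In the labelled reactant `C[C:1](C)=[CH:7]/[N:2]=[C:8](/N)[CH3:5]`, C1 is an alkene carbon that carries two methyl groups and is doubly bonded to C7. C7 bears one hydrogen and is singly bonded to N2. N2 is doubly bonded to C8, and C8 carries an amino group and the methyl carbon C5. In the product `C[C:1](C)(/[CH:7]=[N:2]\[C-:8]=[NH2+])[CH3:5]`, C5 sits on C1, which now has four carbon neighbours. C8 is left with two neighbours and a formal negative charge, next to a nitrogen drawn with a formal positive charge. The bond C5-C1 forms and the bond C5-C8 breaks. In the drawing C1-C7 and N2-C8 drop to single bonds, and C7-N2 and the bond from C8 to the amino nitrogen rise to double bonds.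

What would one expect from the structures alone? The forecaster reasoned that a saturated methyl carbon has neither a lone pair nor a pi system of its own to help it across the chain. It reasoned that the shift would therefore need an awkward bridged arrangement. The forecaster judged the charge-separated product to be costly beside the conjugated reactant, and it expected a very high barrier for these reasons. The forecaster thought that the transition state would be late, since the product should lie above the reactant and the largest reorganisation should come near the product end. The forecaster argued that C5-C8 would have to stretch before C5 could reach C1, so that C5-C1 should change afterwards. It expected a single saddle and no intermediate on the way.

Now the path itself, from the reactant end. Two conventions come before any number. For the energies, barriers are counted from the minimum at the reactant end of the path; unless something else is named they are given in electronic energy, in the gas phase, at B3LYP-D3(BJ)/def2-SVP. For the bonds, the bond orders are of Wiberg's kind, in the IAO basis and the charges are IAO charges.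

The place to look near the start of the stretch is the methyl carbon and its two partners: at 4% of the stretch of the path in which the bonds change the electronic energy at B3LYP-D3(BJ)/def2-SVP in the gas phase is 39.9 kcal/mol above the minimum at the reactant end of the path, with C5-C1 at 2.58 Å (bond order 0.03), C5-C8 at 1.78 Å (0.90).

The next question is where the top of the path stands and how high it is. According to the calculation, the transition state comes at 58% of the stretch of the path in which the bonds change. The path reaches there an 82.3 kcal/mol barrier in electronic energy above the minimum at the reactant end of the path at B3LYP-D3(BJ)/def2-SVP in the gas phase. A single-point energy on the same geometries yields an 87.0 kcal/mol barrier in electronic energy above the minimum at the reactant end of the path at ωB97M-V/def2-TZVP//B3LYP-D3(BJ)/def2-SVP in the gas phase.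

Beyond the top, look again at the two distances from C5: at 73% of the stretch of the path in which the bonds change the electronic energy at B3LYP-D3(BJ)/def2-SVP in the gas phase is 77.3 kcal/mol above the minimum at the reactant end of the path, with C5-C1 at 2.01 Å (bond order 0.71), C5-C8 at 2.35 Å (0.20).

The forecast can now be checked item by item. On the height, the blind forecast of 66.0 kcal/mol for the barrier in electronic energy above the minimum at the reactant end of the path at B3LYP-D3(BJ)/def2-SVP in the gas phase lies 16.3 kcal/mol under the calculated value. The blind forecast that the transition state would be late does not hold: judged by how far the bond changes have come, the transition state is central. Turning to the sequence of the two bonds to C5: the forecast that C5-C8 would change before C5-C1 along the path has the numbers leaning in its favour: they put C5-C8 ahead, though not by enough on every measure for a firm call. As to the form of the path, the forecast that the path would run in one stage holds: the path has a single stage.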